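`CC(C)(C)/[CH:2]=[CH:7]/[CH+][C:5](Cl)=[CH2:9]`

A tert-butyl group sits on C2 and a chlorine atom on C5 in `CC(C)(C)/[CH:2]=[CH:7]/[CH+][C:5](Cl)=[CH2:9]>>CC(C)(C)[C@H:2]1[CH2:9][C+:5](Cl)C=[CH:7]1`.

The step drawn here, read from left to right, is a 4 pi electrocyclic ring closure of a pentadienyl cation.

What is the reactant? It is an open chain of five carbons, running C2, C7, an unlabelled carbon, C5, C9. C2 carries one hydrogen besides the tert-butyl group and is joined to C7 by a double bond, drawn trans. C7 carries one hydrogen and is bonded to the unlabelled carbon, a methine that bears the formal positive charge. This cationic carbon is bonded to C5. C5 carries the chlorine and is joined by a double bond to C9, a methylene end with two hydrogens and no substituent.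

Which bonds change? C9-C2 forms, between the two ends of the chain, and it is the one new bond of the step. C9-C5 drops to a single bond. C7-C2 drops to a single bond. No bond breaks, and no hydrogen moves between the two structures.

What is new in the product? The product is a five-membered carbon ring. C2 now bears its hydrogen, the tert-butyl group and two ring bonds, and it is drawn as a stereocentre. C9 is a ring methylene. C5 bears the chlorine and the formal positive charge, which in the reactant stood on the unlabelled carbon. C7 and the unlabelled carbon share the one double bond of the ring.

Counted from the reactant at its lowest located minimum: electronic energies, gas phase, geometries from B3LYP-D3(BJ)/def2-SVP throughout. The barrier of this step: 12.6 kcal/mol at B3LYP-D3(BJ)/def2-SVP; 12.5 kcal/mol at B3LYP-D3(BJ)/def2-TZVP; the move, -0.1 kcal/mol. The 188 steps of its class computed alike show 0.0 kcal/mol in the median for that change, eight of ten between -0.8 kcal/mol and +0.4 kcal/mol: this step lies inside that span. A small median move, 0.0 kcal/mol: what counts on a next step of this class computed alike is the allowance, 0.8 kcal/mol around the barrier at B3LYP-D3(BJ)/def2-SVP with the median added: it held in eight of ten or more of these steps. This step's own sum, 12.6 kcal/mol, misses its barrier at B3LYP-D3(BJ)/def2-TZVP by 0.1 kcal/mol: within the allowance; without the median added the miss is 0.1 kcal/mol; this step is one of the 188 steps counted.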